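`C[C@H:7]1[O:9][C:1](=O)[CH2:6][CH:3]=[C:8]1C(=O)C(F)(F)F>>C/[CH:7]=[C:8](\C(=O)C(F)(F)F)[CH:3]=[CH2:6].O=[C:1]=[O:9]`

`CC(C)[C:8]1=[CH:3][CH2:6][C:1](=O)[O:9][C@H:7]1C>>CC(C)/[C:8]([CH:3]=[CH2:6])=[CH:7]\C.O=[C:1]=[O:9]`

Read from left to right, both reactions drawn here are of one class: each is a retro-hetero-Diels-Alder loss of carbon dioxide from a 3,6-dihydro-2-pyranone to a diene.

Both reactions start from one ring skeleton, and the trifluoroacetyl member and the isopropyl member each begin as a six-membered cyclic ester with one carbon-carbon double bond in the ring. The ring oxygen O9 is bonded to the carbonyl carbon C1 and to C7, a stereocentre that bears a methyl group and a hydrogen. C1 is bonded to the methylene carbon C6, C6 to C3, and C3 by the ring double bond to C8, which is bonded to C7. In both reactions two ring bonds break, C6-C1 and C7-O9. C3-C8 drops to a single bond, while C6-C3, C8-C7 and O9-C1 each rise to a double bond. The one group that is changed stands on C8: a trifluoroacetyl group, attached through its carbonyl carbon, in the trifluoroacetyl member, and an isopropyl group in the isopropyl member. C8 is an end of neither breaking bond, and it is the neighbour of C7, an end of C7-O9. The products are carbon dioxide, which holds C1 and O9, and a conjugated diene with its double bonds at C6-C3 and C8-C7, bearing the methyl group on C7 and the changed group on C8.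

No lower barrier is named where the two lie within 1.0 kcal/mol; the geometries come from B3LYP-D3(BJ)/def2-SVP for both kinds of energy, the harmonic frequencies from the same level; every barrier below is computed at B3LYP-D3(BJ)/def2-SVP in the gas phase; the two barriers have one kind of zero: the reactant at its lowest located minimum; a free energy here means 298.15 K and an ideal gas at 1 atm for every molecule.

The trifluoroacetyl member's barrier stands at 38.1 kcal/mol and the isopropyl member's at 36.9 kcal/mol in electronic energy: the two lie 1.2 kcal/mol apart, and the isopropyl member has the lower barrier.

For the trifluoroacetyl member the barrier in free energy is 35.4 kcal/mol, for the isopropyl member it is 34.0 kcal/mol: the isopropyl member has the lower one, by 1.4 kcal/mol.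

The change from electronic energy to free energy moves the trifluoroacetyl member's barrier by -2.7 kcal/mol and the isopropyl member's by -2.9 kcal/mol; with its sign, as the isopropyl member's barrier less the trifluoroacetyl member's, the gap reads -1.2 kcal/mol and then -1.4 kcal/mol: a move of 0.2 kcal/mol.

Taking the counted pairs of the class together, 387 pairs of 306 reactions, the sizes of the moves have these medians: 2.1 kcal/mol for a barrier, 0.5 kcal/mol for a gap; for eight of ten gaps the move is 1.1 kcal/mol or less; counted over the 267 pairs whose gap is called in electronic energy: the same order in free energy in 242, the other order in 1, too close to call in 24; this pair is among those counted.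

For a further pair of this class, the gap in free energy is estimated as the gap in electronic energy, plus or minus 1.1 kcal/mol in eight cases of ten; a single barrier is another matter: its median move, 2.1 kcal/mol, is at least twice the gap's, 0.5 kcal/mol; these numbers leave aside how near the harmonic treatment comes to the truth.

This pair's gap moves by 0.2 kcal/mol, within the 1.1 kcal/mol that eight of ten keep; the isopropyl member has the lower barrier in electronic energy and in free energy alike: the order holds.

How often such an estimate holds was counted on some computed cases of the class; for further cases it may hold less often.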